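Look first at what is drawn on the board: `C[N:2]=[N+:6]=[N-:5].CC(=O)OC[C:9]1=[CH:3]CCC1>>CC(=O)OC[C@:9]12CCC[C@H:3]1[N:2](C)[N:6]=[N:5]2`. The azide carries a methyl group on N2, N5 is its bare terminal nitrogen, and N6 stands between them. The ring alkene has its double bond between C3 and C9. What sits on those two carbons? C3 carries one hydrogen and a ring methylene. C9 carries a ring methylene and an arm, a methylene bonded to the oxygen of an ester group. The ester oxygen therefore stands one carbon away from C9.

Which bonds must change? Two bonds form, N2-C3 and N5-C9. C3-C9 drops to a single bond, and N2-N6 drops to a single bond. C9 becomes a quaternary carbon. At the transition state the reacting atoms form a ring of five atoms. As drawn, from left to right, this step is a 1,3-dipolar cycloaddition of an azide to an alkene.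

What would you expect from these structures alone? The forecaster judged the alkene to carry little polarization. The forecaster reasoned that the ester group would pull only mildly on C9. It expected azide additions to such an alkene to be slow. It reasoned that the quaternary carbon C9 would raise the cost of the approach. The forecaster also expected a downhill reaction. It reasoned that trading two pi bonds for two sigma bonds should release energy. It expected the loss of stabilization by the alkene substituents to temper that gain.

So how high is the climb? First the convention: unless something else is named, an energy here is an electronic energy at ωB97M-V/def2-TZVP on geometries from B3LYP-D3(BJ)/def2-SVP in the gas phase and a barrier is counted from the separated molecules. The calculation gives this step a 16.8 kcal/mol barrier at ωB97M-V/def2-TZVP//B3LYP-D3(BJ)/def2-SVP in the gas phase, in electronic energy, above the separated molecules. The blind forecast of 24.0 kcal/mol for the barrier in electronic energy above the separated molecules at ωB97M-V/def2-TZVP//B3LYP-D3(BJ)/def2-SVP in the gas phase turned out 7.2 kcal/mol too high.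

Now keep the geometries and change the level of theory. On the geometries optimised at B3LYP-D3(BJ)/def2-SVP, the saddle point's and those of the minima on both sides, the barrier in electronic energy above the separated molecules in the gas phase comes to 10.3 kcal/mol at B3LYP-D3(BJ)/def2-SVP, 15.7 kcal/mol at M06-2X/6-311+G(d,p), 16.0 kcal/mol at ωB97X-D/6-311+G(d,p), 19.5 kcal/mol at ωB97X-D/def2-TZVP and 16.8 kcal/mol at ωB97M-V/def2-TZVP. How far does each step away from the geometry's own level move the value? In electronic energy in the gas phase, the change from B3LYP-D3(BJ)/def2-SVP to M06-2X/6-311+G(d,p)//B3LYP-D3(BJ)/def2-SVP raises the barrier, counted from the separated molecules, by 5.4 kcal/mol. Likewise, in electronic energy in the gas phase, the change from B3LYP-D3(BJ)/def2-SVP to ωB97X-D/6-311+G(d,p)//B3LYP-D3(BJ)/def2-SVP raises the barrier, counted from the separated molecules, by 5.7 kcal/mol. For the last of these comparisons, in electronic energy in the gas phase, the change from B3LYP-D3(BJ)/def2-SVP to ωB97X-D/def2-TZVP//B3LYP-D3(BJ)/def2-SVP raises the barrier, counted from the separated molecules, by 9.2 kcal/mol.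

What about the medium? At B3LYP-D3(BJ)/def2-SVP, in electronic energy, a conductor-like polarizable continuum model of toluene in place of the gas phase raises the barrier, counted from the separated molecules, by 1.2 kcal/mol. Next, at B3LYP-D3(BJ)/def2-SVP, in electronic energy, the SMD (solvation model based on density) continuum model of toluene in place of the gas phase moves the barrier, counted from the separated molecules, by 0.1 kcal/mol: the two values count as about the same. Turning to acetonitrile, at B3LYP-D3(BJ)/def2-SVP, in electronic energy, a conductor-like polarizable continuum model of acetonitrile in place of the gas phase raises the barrier, counted from the separated molecules, by 2.2 kcal/mol. Finally, at B3LYP-D3(BJ)/def2-SVP, in electronic energy, the SMD (solvation model based on density) continuum model of acetonitrile in place of the gas phase raises the barrier, counted from the separated molecules, by 1.2 kcal/mol.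

Where does the step lead? You find a reaction energy of -27.7 kcal/mol at B3LYP-D3(BJ)/def2-SVP in the gas phase, in electronic energy, between the minima at the two ends of the path. The path ends with a reaction energy of -31.6 kcal/mol at ωB97M-V/def2-TZVP//B3LYP-D3(BJ)/def2-SVP in the gas phase, in electronic energy, between the minima at the two ends of the path. The calculation also has a reaction energy of -35.8 kcal/mol at ωB97M-V/def2-TZVP//B3LYP-D3(BJ)/def2-SVP in the gas phase, in electronic energy, between the separate, relaxed molecules of the two sides. The blind forecast of -20.0 kcal/mol for the reaction energy in electronic energy between the separate, relaxed molecules of the two sides at ωB97M-V/def2-TZVP//B3LYP-D3(BJ)/def2-SVP in the gas phase turned out 15.8 kcal/mol too high.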